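`C[C@@H:8]([CH:2]=[CH2:5])[CH2:4][C:3](C(F)(F)F)=[CH2:1]`

Six atoms make up the ring in which the bonds change: C5, C2, C8, C4, C3 and C1, linked in that order in the reactant, with C5 and C1 as the two open ends. What has to be known starts with the drawing, here for the path to the E-alkene, `C[C@@H:8]([CH:2]=[CH2:5])[CH2:4][C:3](C(F)(F)F)=[CH2:1]>>C/[CH:8]=[CH:2]/[CH2:5][CH2:1][C:3](C(F)(F)F)=[CH2:4]`, and for the path to the Z-alkene, `C[C@@H:8]([CH:2]=[CH2:5])[CH2:4][C:3](C(F)(F)F)=[CH2:1]>>C/[CH:8]=[CH:2]\[CH2:5][CH2:1][C:3](C(F)(F)F)=[CH2:4]`. C8 carries a methyl group and C3 the trifluoromethyl group. As drawn, C5-C1 forms and C8-C4 breaks in the same step. C5-C2 drops to a single bond, and C3-C1 drops to a single bond. C2-C8 rises to a double bond, and C4-C3 rises to a double bond.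

All four paths make and break these same bonds. What separates them is a name: boat Z-alkene, chair Z-alkene, chair E-alkene and boat E-alkene. The words chair and boat say how the six atoms lie at the saddle point, roughly as in the chair or in the boat form of cyclohexane. The letters E and Z name the alkene at C2-C8 in the product.

A sceptic asks for a measure of bond change, and here bond orders are Wiberg bond orders in the IAO basis, at B3LYP-D3(BJ)/def2-SVP. Three things are open. How far have the changing bonds come at each transition state? How high is each barrier? And does any distance at the transition state go along with the barrier?

Take the paths one by one, each length beside its bond change. C5-C1 at the transition state of the boat Z-alkene path, 2.20 Å, and C8-C4, 2.20 Å, are about the same, and the two forming and breaking bonds have made 49% of their change in bond order on average at the transition state of the boat Z-alkene path. Then C5-C1 at the transition state of the chair Z-alkene path, 2.07 Å, and C8-C4, 2.05 Å, are about the same, and the two forming and breaking bonds have made 49% of their change in bond order on average at the transition state of the chair Z-alkene path. The E-alkene paths remain: C5-C1 at the transition state of the chair E-alkene path, 2.06 Å, and C8-C4, 2.04 Å, are about the same, and the two forming and breaking bonds have made 49% of their change in bond order on average at the transition state of the chair E-alkene path. Then C5-C1 at the transition state of the boat E-alkene path, 2.19 Å, and C8-C4, 2.18 Å, are about the same, and the two forming and breaking bonds have made 50% of their change in bond order on average at the transition state of the boat E-alkene path. Where on the path do these saddle points stand? The transition state is central in all four paths. How evenly do the two bonds change? In rising order of the synchronicity at the transition state: the boat Z-alkene path, 0.83, and the boat E-alkene path, 0.84, about the same; the chair E-alkene path, 0.99, and the chair Z-alkene path, 0.99, about the same.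

Heights need a fixed scale before they mean anything: energies are given in electronic energy at ωB97M-V/def2-TZVP//B3LYP-D3(BJ)/def2-SVP in the gas phase and a barrier is counted from the reactant at its lowest located minimum, unless something else is named. How high, then, is each barrier? In rising order of the barrier in electronic energy above the reactant at its lowest located minimum at ωB97M-V/def2-TZVP//B3LYP-D3(BJ)/def2-SVP in the gas phase: the chair E-alkene path, 34.6 kcal/mol; the chair Z-alkene path, 36.6 kcal/mol; the boat E-alkene path, 43.9 kcal/mol; the boat Z-alkene path, 45.3 kcal/mol. What does the calculation say of the two chair paths? The chair E-alkene path is favoured over the chair Z-alkene path, of the paths computed. By what gap? The barrier in electronic energy above the reactant at its lowest located minimum at ωB97M-V/def2-TZVP//B3LYP-D3(BJ)/def2-SVP in the gas phase of the chair Z-alkene path lies 2.0 kcal/mol above that of the chair E-alkene path. And for the two E-alkene paths? The barrier in electronic energy above the reactant at its lowest located minimum at ωB97M-V/def2-TZVP//B3LYP-D3(BJ)/def2-SVP in the gas phase of the chair E-alkene path lies 9.3 kcal/mol below that of the boat E-alkene path. What of the far side of each path? In rising order of the reaction energy in electronic energy between the reactant and the product, each at its lowest located minimum at ωB97M-V/def2-TZVP//B3LYP-D3(BJ)/def2-SVP in the gas phase: the boat E-alkene path, -1.4 kcal/mol, and the chair E-alkene path, -1.4 kcal/mol, and the boat Z-alkene path, -0.9 kcal/mol, and the chair Z-alkene path, -0.9 kcal/mol, about the same.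

Two lengths remain to be laid side by side across the paths. In rising order of the length of C5-C1 at the transition state: the chair E-alkene path, 2.06 Å, and the chair Z-alkene path, 2.07 Å, about the same; the boat E-alkene path, 2.19 Å, and the boat Z-alkene path, 2.20 Å, about the same. In rising order of the length of C8-C4 at the transition state: the chair E-alkene path, 2.04 Å, and the chair Z-alkene path, 2.05 Å, about the same; the boat E-alkene path, 2.18 Å, and the boat Z-alkene path, 2.20 Å, about the same.

Does the C5-C1 distance at the transition state go along with the barrier?

Among the four paths, in every pair that differs in both, the lower barrier in electronic energy above the reactant at its lowest located minimum at ωB97M-V/def2-TZVP//B3LYP-D3(BJ)/def2-SVP in the gas phase goes with the shorter C5-C1 distance at the transition state; in two further pairs the barrier differs though that distance does not.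

And the C8-C4 distance at the transition state?

Among the four paths, in every pair that differs in both, the lower barrier in electronic energy above the reactant at its lowest located minimum at ωB97M-V/def2-TZVP//B3LYP-D3(BJ)/def2-SVP in the gas phase goes with the shorter C8-C4 distance at the transition state; in two further pairs the barrier differs though that distance does not.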